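`C[C:1](=[O:5])[SiH2:6]c1ccccc1F`

Notes on this step, for later. C1 is the carbonyl carbon: it carries a methyl group, a double bond to O5, and the silicon Si6. Si6 carries two hydrogens and a phenyl ring, and the ring has a fluorine on the carbon next to the one bound to silicon. On the left, O5 has C1 as its only neighbour. The reaction as drawn is `C[C:1](=[O:5])[SiH2:6]c1ccccc1F>>C[C:1][O:5][SiH2:6]c1ccccc1F`. The step drawn here, read from left to right, is a 1,2-shift of silicon from carbon to oxygen in an acylsilane. Reading the two sides against each other, Si6-O5 forms and Si6-C1 breaks. C1-O5 drops to a single bond, and the right side shows C1 with only the methyl group and O5 on it. Si6 keeps its two hydrogens and its ring, and the methyl group stays on C1, so everything drawn as changing sits on C1, O5 and Si6.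

The forecaster pictured one three-membered arrangement with Si6 bridging C1 and O5. That arrangement would mean one transition state and no intermediate, so the path should run in one stage. The forecaster argued that the strong silicon-oxygen bond would drive the shift, but that losing the carbon-oxygen pi bond would leave the step uphill. An uphill step should have a late transition state, with Si6 already close to O5 and Si6-C1 considerably stretched. The forecaster reasoned that Si6 would lean toward the lone pair on O5 before Si6-C1 weakened seriously. Si6-O5 should therefore change before Si6-C1. The forecaster guessed a height for the barrier as well.

Now the calculation. For the numbers that come next, unless something else is named, an energy here is an electronic energy at B3LYP-D3(BJ)/def2-SVP in the gas phase, and a barrier is counted from the minimum at the reactant end of the path. Bond orders are Wiberg bond orders in the IAO basis and charges are IAO charges. As to the shape of the path, the blind forecast that the path would run in one stage holds: the path runs in one stage.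

Take Si6 and its two partners, O5 and C1: at 1% of the stretch of the path in which the bonds change the electronic energy at B3LYP-D3(BJ)/def2-SVP in the gas phase is 25.5 kcal/mol above the minimum at the reactant end of the path, with Si6-O5 at 2.19 Å (bond order 0.11), Si6-C1 at 1.91 Å (0.83).

Do Si6-O5 and Si6-C1 change in one sweep or one after the other? Si6-O5 is half changed at 36% of the stretch of the path in which the bonds change, and Si6-C1 is half changed at 47% of that stretch. The blind forecast that Si6-O5 would change before Si6-C1 along the path has the numbers leaning in its favour: they put Si6-O5 ahead, though not by enough on every measure for a firm call.

Where does the transition state lie? The transition state comes at 51% of the stretch of the path in which the bonds change. The blind forecast that the transition state would be late holds: judged by how far the bond changes have come, the transition state is late.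

How high is that saddle point? The calculation gives a 29.5 kcal/mol barrier in electronic energy above the minimum at the reactant end of the path at ωB97M-V/def2-TZVP//B3LYP-D3(BJ)/def2-SVP in the gas phase. The path's own profile has a 37.3 kcal/mol barrier in electronic energy above the minimum at the reactant end of the path at B3LYP-D3(BJ)/def2-SVP in the gas phase. The blind forecast of 30.0 kcal/mol for the barrier in electronic energy above the minimum at the reactant end of the path at B3LYP-D3(BJ)/def2-SVP in the gas phase was 7.3 kcal/mol too low.

Back to Si6 with O5 and C1 once more: at 98% of the stretch of the path in which the bonds change the electronic energy at B3LYP-D3(BJ)/def2-SVP in the gas phase is 34.5 kcal/mol above the minimum at the reactant end of the path, with Si6-O5 at 1.74 Å (bond order 0.65), Si6-C1 at 2.43 Å (0.12). For the step as a whole, the calculation gives a reaction energy in electronic energy between the minima at the two ends of the path at B3LYP-D3(BJ)/def2-SVP in the gas phase that comes to 33.9 kcal/mol.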